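How far can a class's median stand in for one of its members? Notes to self, worked through on one case.

The case is `[H]/N=[C:4](/[N:5]=[CH:1]/N)[C:2](C)=N>>[H]/N=[C-:4]/[N:5]=[C:1]=[NH2+].[H]/N=[CH:2]/C`. The reactant `[H]/N=[C:4](/[N:5]=[CH:1]/N)[C:2](C)=N` is a single open chain. C4 is bonded to N5 and to C2, and N5 is bonded to C1, which bears H1 and an amino group. C2 bears a methyl group and an imine nitrogen. On the product side there are two fragments, `[H]/N=[C-:4]/[N:5]=[C:1]=[NH2+]` and `[H]/N=[CH:2]/C`. Reading one drawing against the other: C4-C2 breaks, which splits the chain; C1-H1 breaks; C2-H1 forms, so the hydrogen goes with the departing fragment; the bond from C1 to its amino nitrogen goes from single to double. The fragment that keeps N5 is drawn with a formal negative charge on C4 and a formal positive charge on the terminal nitrogen next to C1. The atoms C1, N5, C4, C2 and H1 close the loop, and the reacting atoms form a ring of five at the transition state.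

What do the members share?

What makes these reactions one class: C2-H1 forms, C4-C2 and C1-H1 break, and C4-N5 and C1-N5 change their computed bond order (though in this case each is drawn alike on both sides); one reactant molecule; the RGD1 data set, computed anew at B3LYP-D3(BJ)/def2-SVP. Nothing else is shared by rule. The numbers of the class are counted over 43 of the reactions of this class from the RGD1 data set that we have computed anew, each with a path of our own that joins its two ends.

Before using the card, I want the convention: energies are given in electronic energy at ωB97M-V/def2-TZVP//B3LYP-D3(BJ)/def2-SVP in the gas phase, unless something else is named, and a barrier is counted from the minimum at the reactant end of the path. How close does the card come for its own members? The check gives a mean absolute error of 5.2 kcal/mol for the card's own estimate of the barrier in electronic energy (the median of the other members), each member left out in turn.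

Now the anchor itself. Over the counted reactions there is a median barrier of the class of 83.9 kcal/mol in electronic energy above the minimum at the reactant end of the path. The upper end of the spread is marked by a 90th-percentile barrier of the class of 90.5 kcal/mol. For the energy change, the card has a median reaction energy of the class of 50.2 kcal/mol in electronic energy.

What does that say for my case before its own saddle point is looked at? Here the class card's estimate of 84.1 kcal/mol for the barrier in electronic energy above the minimum at the reactant end of the path at ωB97M-V/def2-TZVP//B3LYP-D3(BJ)/def2-SVP in the gas phase, made without this reaction, came out 11.2 kcal/mol too high.

The case's own numbers next. The DFT result is a 72.9 kcal/mol barrier in electronic energy above the minimum at the reactant end of the path at ωB97M-V/def2-TZVP//B3LYP-D3(BJ)/def2-SVP in the gas phase. Across the step it finds a reaction energy of 42.2 kcal/mol in electronic energy between the minima at the two ends of the path at ωB97M-V/def2-TZVP//B3LYP-D3(BJ)/def2-SVP in the gas phase. Where on the path does the saddle point lie? For words on bond progress, the bond orders are of Wiberg's kind, in the IAO basis, at B3LYP-D3(BJ)/def2-SVP. By that measure, this is a late transition state. For the chain cleavage against the hydrogen's arrival, C4-C2 and C2-H1 are about equally far along at the transition state. Against the hydrogen's departure, C4-C2 and C1-H1 are about equally far along at the transition state.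

Lengths to finish. For the hydrogen transfer the card holds a median C2-H1 length of 1.47 Å at the transition states of the class and a median C1-H1 length of 1.36 Å. How do the card's length estimates do for this reaction? On the hydrogen's new bond, the class card's estimate of 1.47 Å for C2-H1 at the transition state, made without this reaction, came out 0.19 Å too long. On the carbon-carbon cleavage, the class card's estimate of 2.61 Å for C4-C2 at the transition state, made without this reaction, came out 0.48 Å too long. On the hydrogen's old bond, the class card's estimate of 1.35 Å for C1-H1 at the transition state, made without this reaction, came out 0.17 Å too short. The optimised saddle point itself has C2-H1 at 1.28 Å and C4-C2 at 2.13 Å and C1-H1 at 1.52 Å at the transition state.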